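On the ketene `CO[C:2](C)=[C:8]=O`, C2 carries a methoxy group and a methyl group, and C8 is the central carbon, double-bonded to C2 and to its own oxygen. On the aldehyde `FC(F)(F)c1ccc([CH:7]=[O:1])cc1`, C7 carries a benzene ring with a trifluoromethyl group at the para position, and O1 is the carbonyl oxygen, double-bonded to C7. The one product on the right is `CO[C@:2]1(C)[C:8](=O)[O:1][C@H:7]1c1ccc(C(F)(F)F)cc1`. As drawn, from left to right, this step is a [2+2] cycloaddition of a ketene with a carbonyl compound to a beta-lactone.

Two bonds are new on the product side: C2-C7 joins the ketene carbon with the methoxy and methyl groups to the aldehyde carbon, and C8-O1 joins the central ketene carbon to the aldehyde oxygen. C2-C8 drops to a single bond, and C7-O1 drops to a single bond. No atom leaves. The ring in the product has four members: three carbons and one oxygen. The ketene's central carbon C8 ends up as the carbonyl carbon of the lactone, and O1 as its ring oxygen. The methoxy and methyl groups now sit on the ring carbon next to the one bearing the aryl ring. C2 and C7 are both stereocentres in the product, and the drawing fixes the configuration of each.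

Everything here is at B3LYP-D3(BJ)/def2-SVP in the gas phase, the geometries and harmonic frequencies too; for both reaction energies the reactant side's energy is taken off the product side's: a difference between the separate, relaxed molecules of the two sides; in this class two molecules become one; free energies are for ideal gases at 298.15 K, each species at 1 atm. For this step the calculation gives a reaction energy of -39.7 kcal/mol in electronic energy and of -22.0 kcal/mol in free energy: its correction is +17.7 kcal/mol. +14.7 kcal/mol is the entropy term by itself: two freely moving molecules have become one, which trades translation and rotation for vibration; beside the entropy term stands +3.0 kcal/mol of zero-point energy and thermal enthalpy. Taking every class together, over 22,021 computed steps in which two molecules become one, none larger than 28 non-hydrogen atoms, the corrections have their median at +18.1 kcal/mol; +16.1 kcal/mol to +19.7 kcal/mol holds four in five; for a similar step of a class not counted here: add 18.1 kcal/mol to its electronic reaction energy; margin 2.0 kcal/mol. The margin is too narrow for some kinds of joining, though, whose correction is only about 15 kcal/mol. Set apart as this class, 383 counted steps show a median correction of +18.2 kcal/mol, with +17.1 kcal/mol to +19.0 kcal/mol for four in five; this step's own correction lies inside that range. To estimate the reaction energy in free energy of a further step of this class, add 18.2 kcal/mol to its electronic reaction energy and allow 1.1 kcal/mol, as far as that range reaches from the median; both margins are on the correction between the two kinds of energy, neither on the level's own error. On this step, by the count of molecules alone, -39.7 kcal/mol plus 18.1 kcal/mol gives -21.6 kcal/mol, 0.4 kcal/mol from the computed -22.0 kcal/mol: inside the count's margin of 2.0 kcal/mol. The class's rule yields -39.7 kcal/mol plus 18.2 kcal/mol, that is -21.5 kcal/mol, and leaves 0.5 kcal/mol to the computed -22.0 kcal/mol: inside the class's margin of 1.1 kcal/mol; here the coarser rule comes nearer.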